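To get from left to right in `C/[C:2](=[N:4]\C1CC1)[N-:8][N+:7]#[C:3]c1ccc([N+](=O)[O-])cc1>>C[c:2]1[n:4](C2CC2)[c:3](-c2ccc([N+](=O)[O-])cc2)[n:7][n:8]1`, one bond has to be made, C3-N4, and none has to be broken outright. The step drawn here, read from left to right, is a ring closure of an N-imidoyl nitrile imine to a 4H-1,2,4-triazole. The starting material is an open chain of five heavy atoms running N4, C2, N8, N7, C3. C2 is the imidoyl carbon: it carries a methyl group, a double bond to N4 and a single bond to N8. N4 carries a cyclopropyl group and, at this stage, has no other partner besides C2. N8 bears the formal negative charge and is joined to N7, which bears the formal positive charge. N7 holds C3 by a triple bond, and C3 carries a benzene ring with a nitro group in the para position. N4 and C3 are the two ends of the chain, so joining them closes a ring. As drawn, three other bonds have to be rewritten in the same step. C2-N4 drops to a single bond, N8-C2 rises to a double bond, and C3-N7 goes from a triple bond to a double bond. The product has a new five-membered ring with the formal charges on N7 and N8 gone, and N4 now bears the cyclopropyl group, C2 and C3. Geometries from B3LYP-D3(BJ)/def2-SVP; on them electronic energies in the gas phase, barriers from the reactant at its lowest located minimum. This step's barrier reads 7.5 kcal/mol at B3LYP/def2-SVP and 4.9 kcal/mol at B3LYP-D3(BJ)/def2-SVP, a move by -2.6 kcal/mol. The 65 steps of its class computed alike show -1.5 kcal/mol in the median for that change, eight of ten between -1.7 kcal/mol and -1.1 kcal/mol: this step lies under the lower end of that span. For a next step computed alike, put the B3LYP-D3(BJ)/def2-SVP barrier at the B3LYP/def2-SVP barrier plus the class's median, allowance 0.4 kcal/mol: eight of ten or more of the counted steps lay inside. Left as it stands, this step's 7.5 kcal/mol at B3LYP/def2-SVP lies 2.6 kcal/mol from its barrier at B3LYP-D3(BJ)/def2-SVP; counting the median in, the sum is 6.0 kcal/mol, the distance 1.1 kcal/mol: outside the allowance. This step is not among the 65 steps counted.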